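Notes to self, starting with what hangs on the reacting atoms in `CC[C:8]#[N+:4][O-:2].CN(C)[C:9]#[C:3]C>>CC[c:8]1[n:4][o:2][c:9](N(C)C)[c:3]1C`. The carbon end of the nitrile oxide, C8, carries an ethyl group and is triple-bonded to N4. N4 carries the formal plus charge and is bonded to O2, which carries the formal minus charge. In the alkyne, C9 carries a dimethylamino group, C3 carries a methyl group, and C3-C9 is drawn as a triple bond. As drawn, from left to right, this step is a 1,3-dipolar cycloaddition of a nitrile oxide to an alkyne. Two bonds form, each joining an end of one molecule to an end of the other. C8-C3 is the new carbon-carbon bond, and O2-C9 is the new carbon-oxygen bond. The product is a neutral ring of five atoms, drawn aromatic, with N4 bonded to O2 inside the ring. C8-N4 and C3-C9, both drawn triple on the left, are now ring bonds. In the ring, C8 bears the ethyl group, C3 the methyl group and C9 the dimethylamino group, while N4 and O2 bear no substituent. Counted from the complex of the two partners: electronic energies, gas phase, geometries from B3LYP-D3(BJ)/def2-SVP throughout. 15.9 kcal/mol at B3LYP-D3(BJ)/def2-SVP, 19.6 kcal/mol at ωB97M-V/def2-TZVP: this step's barrier moves by +3.7 kcal/mol between the two. The moves of 37 steps computed alike in its class have the median +2.8 kcal/mol; eight of ten moves range from +1.6 kcal/mol to +4.6 kcal/mol: this step lies inside that span. Take what B3LYP-D3(BJ)/def2-SVP gives for the barrier of a next step computed alike, add the class's median, and the result estimates the ωB97M-V/def2-TZVP barrier within an allowance of 1.8 kcal/mol: among the steps counted the allowance covered eight of ten or more. The bare distance between this step's two barriers is 3.7 kcal/mol; with the median added the sum reads 18.7 kcal/mol and misses by 0.9 kcal/mol: within the allowance. The 37 steps counted include this step.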